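I read the drawing before anything else: `COCC[S:2]C.[CH3:5][Br:4]>>COCC[S@@+:2](C)[CH3:5].[Br-:4]`. S2 carries a methyl group and a methoxyethyl chain. The ether oxygen of that chain stands two carbons away from S2. C5 is a methyl carbon bonded to Br4. Sulfur is neutral on the left and carries a formal positive charge on the right. Bromine ends up as bromide. One bond forms and one breaks. S2-C5 forms. C5-Br4 breaks. I keep those two bonds in view. The step drawn here, read from left to right, is a bimolecular alkylation of a sulfide by an alkyl halide to a sulfonium salt.

What should one expect from these structures? The forecaster pictured S2 attacking C5 from the back side. Bromide should leave as that attack goes on. Both changes should pass through a single arrangement at C5. No intermediate would form, so the path should run in one stage. The forecaster judged the ether oxygen too remote to reach S2. It reasoned that the oxygen would temper S2 slightly by a weak inductive pull. A soft sulfur should suit a soft methyl carbon. That methyl carbon should put nothing in the way of S2. From this the forecaster guessed a figure for the barrier. Charge would arise from neutral partners. The forecaster concluded that the transition state should be central. The forecaster argued that the C5-Br4 bond would be weak enough to lengthen before S2 drew close. So C5-Br4 should change before S2-C5.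

Now I go to the calculation and walk the path. The level is B3LYP-D3(BJ)/ma-def2-SVP (with p functions on hydrogen) in a conductor-like polarizable continuum model of acetonitrile and the energies are given in electronic energy, unless something else is named; a barrier is counted from the complex of the two partners; the geometries were optimised in that medium too. Bond orders are Wiberg bond orders in the IAO basis. I take S2, C5 and Br4 and place them. 1% into the stretch of the path in which the bonds change, the electronic energy at B3LYP-D3(BJ)/ma-def2-SVP (with p functions on hydrogen) in a conductor-like polarizable continuum model of acetonitrile stands at 3.5 kcal/mol above the complex of the two partners; S2-C5 is 2.93 Å long (bond order 0.05), C5-Br4 is 2.00 Å long (0.94).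

Where does the transition state lie? The transition state lies at 48% of the stretch of the path in which the bonds change. The blind forecast that the transition state would be central holds: judged by how far the bond changes have come at the transition state, 46% on average (under 40% early, over 60% late), the transition state is central; the per cent of the stretch says where it lies on the way, which is another measure.

How high is it? The calculation gives a barrier of 19.1 kcal/mol in electronic energy above the complex of the two partners at ωB97M-V/def2-TZVP//B3LYP-D3(BJ)/ma-def2-SVP (with p functions on hydrogen) in a conductor-like polarizable continuum model of acetonitrile. Beside it stands a barrier of 13.5 kcal/mol in electronic energy above the complex of the two partners at B3LYP-D3(BJ)/ma-def2-SVP (with p functions on hydrogen) in a conductor-like polarizable continuum model of acetonitrile. The blind forecast of 22.0 kcal/mol for the barrier in electronic energy above the complex of the two partners at B3LYP-D3(BJ)/ma-def2-SVP (with p functions on hydrogen) in a conductor-like polarizable continuum model of acetonitrile came out 8.5 kcal/mol too high.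

Now the shape of the path. The blind forecast that the path would run in one stage holds: along the path the bonds change in one stage. As for the sequence, the forecast that C5-Br4 would change before S2-C5 along the path has the bond orders leaning its way: late in the stretch they put C5-Br4 slightly ahead, though the lead is not wide enough on every measure for a firm call.

I turn to S2 and Br4 once more. 74% into the stretch of the path in which the bonds change, the electronic energy at B3LYP-D3(BJ)/ma-def2-SVP (with p functions on hydrogen) in a conductor-like polarizable continuum model of acetonitrile stands at 7.7 kcal/mol above the complex of the two partners; S2-C5 is 2.16 Å long (bond order 0.73), C5-Br4 is 2.71 Å long (0.19). The point at 74% of that stretch is not the path's end: its energy stands 17.5 kcal/mol above the minimum at the product end of the path. The calculation arrives at a reaction energy in electronic energy between the minima at the two ends of the path at B3LYP-D3(BJ)/ma-def2-SVP (with p functions on hydrogen) in a conductor-like polarizable continuum model of acetonitrile that comes to -9.8 kcal/mol.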